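Which bonds have to be made in `CC(C)/[CH:4]=[N+:5]1\CCC(=O)[N-:1]1.[CH2:6]=[O:8]>>CC(C)[C@H:4]1[N:5]2CCC(=O)[N:1]2[CH2:6][O:8]1`? C4-O8 and N1-C6 are the two new bonds, and no bond is drawn as cut outright: C4-N5 drops to a single bond, and O8-C6 drops to a single bond. The step drawn here, read from left to right, is a 1,3-dipolar cycloaddition of an azomethine imine to a carbonyl group. Read atom by atom, partner A is `CC(C)/[CH:4]=[N+:5]1\CCC(=O)[N-:1]1`, which bears N1, C4 and N5, and partner B is `[CH2:6]=[O:8]`, which bears C6 and O8. Partner A carries a five-membered ring with a carbonyl group in it. N1 has the formal negative charge and is bonded to that carbonyl carbon, N5 has the formal positive charge, and C4 carries the isopropyl group and one hydrogen. C6 carries two hydrogens and nothing else.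

A drawing gives no lengths, so what has to be known next? Do the two new bonds arise in a single sweep, or does an intermediate lie between the ends? How far has each come at the saddle point, and where does that point lie between reactant and product?

On the calculated path, the path runs in one stage. The saddle point has lengths of 2.07 Å for C4-O8 and 1.89 Å for N1-C6 at the transition state. For scale, the product has C4-O8 at 1.43 Å at the product end of the path and N1-C6 at 1.46 Å. Lengths are one gauge of progress, and a sceptic wants a second: by bond order is meant the Wiberg bond order in the IAO basis, by charge the IAO charge, at B3LYP-D3(BJ)/def2-SVP. The bond order of N1-C6 at the transition state, 0.51, is larger than that of C4-O8, 0.29. The two bonds drawn double in the reactants stand at C4-N5 with a bond order of 1.44 at the transition state and O8-C6 with a bond order of 1.44. On average the two forming bonds stand at 39% of their change in bond order; the saddle point is early.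

Does anything pass from one partner to the other on the way there? The atoms that meet can be checked one from each side. Partner A shows -0.36 e on N1 at the reactant end of the path, against -0.27 e on N1 at the transition state. Partner B shows -0.42 e on O8 at the reactant end of the path, against -0.52 e on O8 at the transition state.

What does it cost to bend each partner into shape, and how high is the barrier? What follows is electronic energy with zero-point energy at ωB97M-V/def2-TZVP on geometries from B3LYP-D3(BJ)/def2-SVP in the gas phase, with each barrier counted from the separated molecules, wherever nothing else is named. The electronic distortion energy of partner B at B3LYP-D3(BJ)/def2-SVP in the gas phase, 11.5 kcal/mol, is smaller than that of partner A, 12.9 kcal/mol. Set against this stands an electronic interaction energy of -29.6 kcal/mol between the two distorted partners at the transition state at B3LYP-D3(BJ)/def2-SVP in the gas phase. For the whole step, the calculation arrives at a barrier of -0.5 kcal/mol in electronic energy with zero-point energy above the separated molecules at ωB97M-V/def2-TZVP//B3LYP-D3(BJ)/def2-SVP in the gas phase. Beside it stands a barrier of 7.8 kcal/mol in electronic energy with zero-point energy above the complex of the two partners at ωB97M-V/def2-TZVP//B3LYP-D3(BJ)/def2-SVP in the gas phase. Counted from the separated molecules this barrier is negative: the two first bind to a complex 8.3 kcal/mol below them, and the saddle point still lies below where they started. And where does the step end? The closed bicyclic product stands at a reaction energy that comes to -29.8 kcal/mol in electronic energy with zero-point energy between the separate, relaxed molecules of the two sides at ωB97M-V/def2-TZVP//B3LYP-D3(BJ)/def2-SVP in the gas phase.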